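On seeing `N/[CH:6]=[CH:1]\[C:5](N)(O)[OH:4]` beside `N[CH:6]1[CH:1]([OH:4])[C:5]1(N)O`, the forecaster pictured the hydroxyl oxygen O4 walking from one carbon to its neighbour while a small ring closes around the path of that walk. The drawn structures fix what must happen. C5 bears an amino group and two hydroxyl groups, one of which holds O4. C1 is the alkene carbon joined to C5, and C6 is the other alkene carbon, which bears the second amino group. In the product O4 stands on C1, and C5, C1 and C6 make up a three-membered carbon ring. Three bonds are therefore made or unmade in the same step: C5-O4 breaks, C1-O4 forms, and C5-C6 forms. The double bond C1-C6 drops to a single bond. The reacting atoms C5, O4, C1 and C6 make up a ring of four atoms at the saddle point.

The forecaster reasoned that the amino group and the remaining hydroxyl group on C5 would support positive charge there as O4 departs, so that the leaving oxygen should cost little to push off. It reasoned that the amino group on C6 would feed electron density into the alkene, and that this should help C1 to receive the oxygen, though that inference is probably mistaken, since the donation makes C1 electron-rich and so less ready to accept a nucleophilic oxygen. Against the help it expected, the forecaster argued that the closing of a three-membered ring with a heteroatom on every carbon would be costly. It thought that the oxygen would have to bridge C5 and C1 while the alkene is distorted. On balance a large barrier was expected, even with the help of the heteroatoms. For the geometry, the forecaster pictured O4 about midway between its two carbons, with the old bond stretched and the new one expected to be still long. From this even sharing it concluded that the transition state would be central.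

The calculated geometry comes first, starting with the bond that O4 gives up. In the starting minimum the calculation gives a C5-O4 distance of 1.43 Å at the reactant end of the path. At the saddle point the same contact appears with a C5-O4 distance of 2.34 Å at the transition state. On this length, the forecast of 1.92 Å for C5-O4 was 0.42 Å too short. The bond that O4 makes is the next to ask about. For it the calculation gives a C1-O4 distance of 1.60 Å, to be set beside a C1-O4 distance of 1.39 Å at the product end of the path. On this length, the blind forecast of 2.05 Å for C1-O4 at the transition state was 0.45 Å too long. The two contacts of O4 can be placed side by side: C5-O4 at the transition state, 2.34 Å, is longer than C1-O4, 1.60 Å. The ring-closing contact remains, and here the calculation gives a C5-C6 distance of 2.44 Å at the transition state against a C5-C6 distance of 1.51 Å at the product end of the path. The motion along the reaction coordinate has a single imaginary frequency of 164i cm-1, and within it C1-O4 makes up 79% of the stretching of the three forming and breaking bonds in the imaginary mode.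

How far has each bond come at this point? A convention is needed before the answer: the charges are IAO charges and the bond orders are of Wiberg's kind, in the IAO basis, at B3LYP-D3(BJ)/def2-SVP. By this measure C5-O4 has made 95% of its change in bond order at the transition state, and C1-O4 has made 63% of its change in bond order. For the carbon-carbon contact, C5-C6 has made 11% of its change in bond order. The former double bond keeps a C1-C6 bond order of 1.29. The charges on the two alkene carbons describe the same point of the path. For C1 the calculation gives -0.33 e on C1 at the reactant end of the path and 0.01 e on C1 at the transition state. For C6 it gives 0.01 e on C6 at the reactant end of the path and -0.37 e on C6 at the transition state. Over the bonds that are made and unmade, on average the three forming and breaking bonds stand at 56% of their change in bond order. On the position of the saddle point along the path, the blind forecast that the transition state would be central holds: the transition state is central.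

The energies come last, and they need their convention too: unless something else is named, an energy here is an electronic energy at ωB97M-V/def2-TZVP on geometries from B3LYP-D3(BJ)/def2-SVP in the gas phase, and a barrier is counted from the minimum at the reactant end of the path. For the step from open chain to ring the calculation gives a 21.5 kcal/mol reaction energy in electronic energy between the minima at the two ends of the path at ωB97M-V/def2-TZVP//B3LYP-D3(BJ)/def2-SVP in the gas phase. For the climb to the saddle point it gives a barrier in electronic energy above the minimum at the reactant end of the path at ωB97M-V/def2-TZVP//B3LYP-D3(BJ)/def2-SVP in the gas phase that comes to 60.5 kcal/mol. On this height, the blind forecast of 50.0 kcal/mol for the barrier in electronic energy above the minimum at the reactant end of the path at ωB97M-V/def2-TZVP//B3LYP-D3(BJ)/def2-SVP in the gas phase was 10.5 kcal/mol too low.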